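I begin with what the forecaster could see: the two drawn structures, the bonds that change, and the questions asked. No number of the calculation was on view.

I read the structures myself. The reactant is `O=[C:8]([NH2:3])[CH2:6][O:5][CH:4]=[O:1]`. C8 is a carbonyl carbon. It carries the amino nitrogen N3 and the methylene carbon C6. C6 is bonded to O5. O5 is bonded to the formyl carbon C4, and C4 has a double bond to O1. The product is `O=[C:8]([O:1][CH:4]=[O:5])[CH2:6][NH2:3]`. There N3 sits on C6, and O1 sits on C8. So N3-C6 forms and C8-O1 forms. C6-O5 breaks and N3-C8 breaks. Inside the formate unit, O5-C4 rises to a double bond and C4-O1 drops to a single bond. Nitrogen and formate swap carbons. That is the whole bookkeeping.

Now the forecast. The forecaster reasoned that nothing in the molecule would make this swap easy. It reasoned that the amide nitrogen would have to give up its conjugation with the carbonyl group in order to bridge the two carbons. It thought that the formate would have to pivot so that its other oxygen could reach the carbonyl carbon. The forecaster pictured that carbon as roughly tetrahedral at the top of the climb. It could find no lone-pair driven channel of low energy, so it expected a forced event with a very large barrier. On the nitrogen, the forecaster argued that one atom shifting between two neighbouring carbons should sit roughly symmetrically between them. It expected the new bond to the methylene carbon to be partly formed, and it expected the old bond to the carbonyl carbon to be partly broken and the shorter of the two. The forecaster judged that turning an amide into a mixed anhydride with an amine should be close to neutral or mildly uphill, so it expected a central transition state.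

The energies at B97-D3/def2-mSVP are electronic energies in the gas phase, each side as the set optimised it: the energies and the saddle point come from the data set of Grambow, Pattanaik and Green, which checked that the motion of the imaginary mode fits the bonds that change and reports no path followed down from the saddle point. Ours, at B3LYP-D3(BJ)/def2-SVP on the set's geometries, are the bond orders (Wiberg, IAO basis), the IAO charges and any energy named at that level.

I take the geometry before anything else. The reacting atoms form a ring of six atoms at the saddle point. I look at nitrogen's new partner. The optimised saddle point has an N3-C6 distance of 1.90 Å at the transition state, to be set beside an N3-C6 distance of 1.46 Å in the product. The blind forecast of 2.10 Å for N3-C6 at the transition state came out 0.20 Å too long.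

Next, nitrogen's old partner. I find an N3-C8 distance of 1.36 Å in the reactant and an N3-C8 distance of 1.55 Å at the transition state. On this length, the forecast of 1.95 Å for N3-C8 came out 0.40 Å too long.

Then the two bonds to oxygen. For these, C8-O1 at the transition state, 1.81 Å, is shorter than C6-O5, 2.22 Å. The bond orders tell me what remains of the two breaking bonds: the bond order of N3-C8 at the transition state, 0.77, is larger than that of C6-O5, 0.21. Within the formate unit the calculation has a bond order of 1.59 for O5-C4 at the transition state and a bond order of 1.35 for C4-O1. I check the leaving oxygen's charge as well: a charge of -0.32 e on O5 in the reactant, and a charge of -0.47 e on O5 at the transition state.

How far has each bond come? I go through them one at a time. For the methylene-oxygen bond, C6-O5 stands at 77% of its change in bond order. For the nitrogen bonds, N3-C6 stands at 54% of its change in bond order, and N3-C8 stands at 39% of its change in bond order. For the new bond to oxygen, C8-O1 stands at 44% of its change in bond order. I note one contrast: C6-O5 is further along than N3-C8 at the transition state. As a mean, on average the four forming and breaking bonds stand at 53% of their change in bond order at the transition state. Where the saddle point lies between the two sides: the blind forecast that the transition state would be central holds: the transition state is central.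

Only the energies are left. Between the two sides the computed difference is a 13.4 kcal/mol reaction energy. For the way back there is a reverse barrier above the product that comes to 58.2 kcal/mol. The forward climb comes out as a barrier of 71.5 kcal/mol above the reactant. The blind forecast of 65.0 kcal/mol for the barrier came out 6.5 kcal/mol too low.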